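`C[N:5](C)[C:9][CH2:2]C(F)(F)F`

H2-C9 has to be made and H2-C2 has to be broken in `C[N:5](C)[C:9][CH2:2]C(F)(F)F>>C[N:5](C)/[CH:9]=[CH:2]/C(F)(F)F`: what do the two structures hold at these atoms, and what margin belongs on the barrier of a further reaction of the same class?

The step drawn here, read from left to right, is a 1,2-shift of hydrogen in a singlet carbene.

The reactant is one neutral molecule with no formal charge on any atom. Its carbene carbon C9 is drawn with two neighbours, N5 and C2, and with no hydrogen. N5 carries two methyl groups beside C9, and the carbene carbon thus bears a dimethylamino group. C2 is a methylene carbon: it bears H2, one further hydrogen and a trifluoromethyl group, and its fourth bond goes to C9.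

Between the two sides of the arrow, H2-C2 breaks, H2-C9 forms, and C2-C9, a single bond as drawn in the reactant, rises to a double bond. N5-C9 is drawn as a single bond on both sides. The two methyl groups stay on N5, and the trifluoromethyl group stays on C2 with its three fluorines.

The product, `C[N:5](C)/[CH:9]=[CH:2]/C(F)(F)F`, is an alkene, and what is new in it is the double bond C2-C9, with C9 now bearing the former H2 and N5, and C2 bearing the trifluoromethyl group and one hydrogen. As drawn, the dimethylamino group and the trifluoromethyl group lie on opposite sides of that double bond.

B3LYP-D3(BJ)/def2-SVP, gas phase, for energies, geometries and harmonic frequencies alike; in this class one molecule passes through the saddle point, and both barriers count from the reactant at its lowest located minimum.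

Vibrations keep half a quantum each even at absolute zero: the zero-point energy; its change on the way to the saddle point goes into the barrier.

The barrier goes from 31.6 kcal/mol in electronic energy to 29.1 kcal/mol with zero-point energy: by -2.5 kcal/mol.

117 reactions counted for the class: a median correction of -2.0 kcal/mol, four in five between -2.6 kcal/mol and -1.6 kcal/mol.

What to try on a further reaction of the class: take off 2.0 kcal/mol, allow a margin of 0.6 kcal/mol; at least four cases in five stayed inside that.

31.6 kcal/mol less 2.0 kcal/mol leaves 29.6 kcal/mol; computed: 29.1 kcal/mol; the gap, 0.5 kcal/mol, lies inside the margin.

How often such an estimate holds was counted on some computed cases of the class; for further cases it may hold less often.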